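The question is how high the barrier of the step `C[Si:2](C)(C)[O:3]/[CH:6]=[CH:1]\[C:5](C1CC1)=[O:4]>>C[Si:2](C)(C)[O:4]/[C:5](C1CC1)=[CH:1]\[CH:6]=[O:3]` stands, and what each change of level of theory does to it.

Start from the structures. In the reactant `C[Si:2](C)(C)[O:3]/[CH:6]=[CH:1]\[C:5](=[O:4])C1CC1`, Si2 carries three methyl groups and sits on O3. O3 is bonded to C6, which bears one hydrogen. C6 is double-bonded to C1, which also bears one hydrogen. C1 is joined to C5, and C5 carries the cyclopropyl ring and the carbonyl oxygen O4. The silyl group therefore stands on one end of a chain of five atoms, O3, C6, C1, C5 and O4, and the other end of that chain is a carbonyl oxygen. In the product `C[Si:2](C)(C)[O:4]/[C:5](=[CH:1]\[CH:6]=[O:3])C1CC1`, Si2 sits on O4, the cyclopropyl ring is still on C5, and O3 is the carbonyl oxygen on C6. O4-Si2 forms and O3-Si2 breaks. C5-C1 rises to a double bond, and so does C6-O3. O4-C5 drops to a single bond, and so does C1-C6. The step drawn here, read from left to right, is a 1,5-shift of a silyl group between the two oxygens of a silyl enol ether of a 1,3-dicarbonyl compound.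

The saddle point and the minima on both sides were optimised at B3LYP-D3(BJ)/def2-SVP, and every other level is a single point on those geometries. What does the dispersion term do to the barrier? What does each of the other levels do to it? Unless something else is named, an energy here is an electronic energy at B3LYP-D3(BJ)/def2-SVP in the gas phase, and a barrier is counted from the reactant at its lowest located minimum.

Take the dispersion term to begin with: at B3LYP-D3(BJ)/def2-SVP, in electronic energy, the D3(BJ) dispersion term lowers the barrier, counted from the reactant at its lowest located minimum, by 1.3 kcal/mol. Next comes the basis set. In one case, from B3LYP-D3(BJ)/def2-SVP to B3LYP-D3(BJ)/6-31G(d)//B3LYP-D3(BJ)/def2-SVP the barrier, counted from the reactant at its lowest located minimum, moves by 0.7 kcal/mol, which counts as about the same; both barriers are in electronic energy in the gas phase. In the other case, from B3LYP-D3(BJ)/def2-SVP to B3LYP-D3(BJ)/def2-TZVP//B3LYP-D3(BJ)/def2-SVP the barrier, counted from the reactant at its lowest located minimum, rises by 1.1 kcal/mol; both barriers are in electronic energy in the gas phase. Two further levels remain. For the one of them, from B3LYP-D3(BJ)/def2-SVP to M06-2X/6-31G(d)//B3LYP-D3(BJ)/def2-SVP the barrier, counted from the reactant at its lowest located minimum, moves by 0.8 kcal/mol, which counts as about the same; both barriers are in electronic energy in the gas phase. For the other, from B3LYP-D3(BJ)/def2-SVP to ωB97X-D/def2-TZVP//B3LYP-D3(BJ)/def2-SVP the barrier, counted from the reactant at its lowest located minimum, rises by 1.4 kcal/mol; both barriers are in electronic energy in the gas phase.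

Now the barriers themselves, in the same order of levels. The barrier in electronic energy above the reactant at its lowest located minimum in the gas phase, always with the saddle point and the minima on both sides as optimised at B3LYP-D3(BJ)/def2-SVP, comes to 10.6 kcal/mol at B3LYP-D3(BJ)/def2-SVP, 11.9 kcal/mol at B3LYP/def2-SVP, 9.9 kcal/mol at B3LYP-D3(BJ)/6-31G(d), 11.7 kcal/mol at B3LYP-D3(BJ)/def2-TZVP, 9.8 kcal/mol at M06-2X/6-31G(d) and 12.0 kcal/mol at ωB97X-D/def2-TZVP.

What remains is the energy between the two ends of the step, the reactant and the product, taken in the same order of levels. The calculation arrives at a reaction energy in electronic energy between the reactant and the product, each at its lowest located minimum at B3LYP-D3(BJ)/def2-SVP in the gas phase that comes to 0.7 kcal/mol. Next comes a reaction energy in electronic energy between the reactant and the product, each at its lowest located minimum at B3LYP/def2-SVP//B3LYP-D3(BJ)/def2-SVP in the gas phase that comes to 2.4 kcal/mol. Then stands a reaction energy in electronic energy between the reactant and the product, each at its lowest located minimum at B3LYP-D3(BJ)/6-31G(d)//B3LYP-D3(BJ)/def2-SVP in the gas phase that comes to 0.5 kcal/mol. After that comes a reaction energy in electronic energy between the reactant and the product, each at its lowest located minimum at B3LYP-D3(BJ)/def2-TZVP//B3LYP-D3(BJ)/def2-SVP in the gas phase that comes to 0.6 kcal/mol. The two remaining levels give a reaction energy in electronic energy between the reactant and the product, each at its lowest located minimum at M06-2X/6-31G(d)//B3LYP-D3(BJ)/def2-SVP in the gas phase that comes to 0.9 kcal/mol and a reaction energy in electronic energy between the reactant and the product, each at its lowest located minimum at ωB97X-D/def2-TZVP//B3LYP-D3(BJ)/def2-SVP in the gas phase that comes to 0.8 kcal/mol.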